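Let us begin with what the forecaster could see: the structures, the bonds that change, the level and the medium. It could see no number from the calculation. We write the step on the board: `C[N+:7](C)(C)[N-:3][C:8](=[O:5])[c:9]1cccc(Cl)c1>>C[N:7](C)C.Clc1ccc[c:9]([N:3]=[C:8]=[O:5])c1`. As drawn, from left to right, this step is a Curtius-type rearrangement of an N-acyl aminimide, the carbon group passing from the acyl carbon to nitrogen as the tertiary amine leaves. On the left, N3 carries a formal negative charge and is bonded to the acyl carbon C8 and to the positively charged N7, which bears three methyl groups. C8 holds the carbonyl oxygen O5 and the ring carbon C9, and the chlorine stands meta to C9. Two bonds break, C9-C8 and N3-N7, and one forms, C9-N3. On the right stand the free amine and an isocyanate in which C9 is bonded to N3.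

The forecaster reasoned that N3 would become electron-poor as its bond to N7 stretched, and that the ring would shift from C8 to rescue it. The forecaster reasoned that the reactant would be rather stable, since the negative charge on N3 would spread onto the carbonyl oxygen. The forecaster thought that trimethylamine would be a good neutral leaving group. It also reasoned that the gas phase would leave the charge-separated reactant less stabilised. The forecaster judged the barrier from that balance. The forecaster pictured a saddle point where C9 would bridge C8 and N3, with C9-C8 stretched but intact and C9-N3 forming. The forecaster concluded that breaking and forming would both be partly advanced, and that the transition state would be central.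

Now we turn to the calculation. For the energies we settle the terms: what follows is electronic energy at M06-2X/def2-TZVP on geometries from B3LYP-D3(BJ)/def2-SVP in the gas phase wherever nothing else is named, with each barrier counted from the reactant at its lowest located minimum. Across the whole step we have a -15.4 kcal/mol reaction energy in electronic energy between the separate, relaxed molecules of the two sides at M06-2X/def2-TZVP//B3LYP-D3(BJ)/def2-SVP in the gas phase. How high is the saddle point on the way there? Keeping the structures of the saddle point and of the minima on both sides as B3LYP-D3(BJ)/def2-SVP gave them, the barrier in electronic energy above the reactant at its lowest located minimum in the gas phase is 36.1 kcal/mol at B3LYP-D3(BJ)/def2-SVP, 34.7 kcal/mol at B3LYP-D3(BJ)/6-31G(d), 40.8 kcal/mol at M06-2X/6-311+G(d,p), 38.9 kcal/mol at ωB97X-D/6-311+G(d,p) and 40.5 kcal/mol at M06-2X/def2-TZVP. The blind forecast of 30.0 kcal/mol for the barrier in electronic energy above the reactant at its lowest located minimum at M06-2X/def2-TZVP//B3LYP-D3(BJ)/def2-SVP in the gas phase lies 10.5 kcal/mol under the calculated value.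

Next we look at the geometry, and the path runs in one stage. For the bond that the acyl carbon gives up, we find C9-C8 at 1.51 Å at the reactant end of the path and then C9-C8 at 1.66 Å at the transition state. The forecast of 1.85 Å for C9-C8 is 0.19 Å longer than the calculated value. The new bond ends as C9-N3 at 1.39 Å at the product end of the path, and the optimised saddle point has C9-N3 at 1.88 Å at the transition state. The forecast of 2.05 Å for C9-N3 is 0.17 Å longer than the calculated value. For the bond to the leaving amine, we have N3-N7 at 1.46 Å at the reactant end of the path and then N3-N7 at 2.17 Å at the transition state.

How far has each bond come? We need a measure, and by bond order is meant the Wiberg bond order in the IAO basis, by charge the IAO charge, at B3LYP-D3(BJ)/def2-SVP. The saddle point carries a bond order of 0.39 for C9-N3 at the transition state, a bond order of 0.60 for C9-C8 and a bond order of 0.26 for N3-N7. Around the acyl carbon, the same structure has a bond order of 1.64 for C8-N3 and a bond order of 1.66 for C8-O5. Along the bond to the leaving amine we can follow the electrons on the amine nitrogen, setting N7 with a charge of 0.17 e at the reactant end of the path beside N7 with a charge of -0.11 e at the transition state. C9-N3 has made 36% of its change in bond order. C9-C8 has made 39% of its change in bond order. N3-N7 has made 73% of its change in bond order. N3-N7 is further along than C9-N3 at the transition state, and at the transition state, C9-C8 is less advanced than N3-N7. On average the three forming and breaking bonds stand at 49% of their change in bond order at the transition state. The calculation assigns a synchronicity of 0.76 at the transition state. On the position of the saddle point along the path, the blind forecast that the transition state would be central holds: the saddle point is central.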